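`O1C(N(C[C@@H]1CNC(=O)C)c1cc(c(cc1)-c1[cH:8][c:2](-[c:3]2[n:9]3[cH:6]ccnc3n[n:4]2)[c:5](cc1)[O:7]C)F)=O`

The part that moves is the bond C2-C3, and you asked what it costs to turn it. Here is the molecule: `O1C(N(C[C@@H]1CNC(=O)C)c1cc(c(cc1)-c1[cH:8][c:2](-[c:3]2[n:9]3[cH:6]ccnc3n[n:4]2)[c:5](cc1)[O:7]C)F)=O`. C2 belongs to the benzene ring bearing the methoxy group, and C3 belongs to the five-membered ring of the fused bicycle. The motion is a turn around the bond linking two aromatic rings, through the plane. Next to the axis, C8 bears a hydrogen, C5 bears a methoxy group, N4 is bare and N9 belongs to a fused ring. A neural network potential named OrbMol v2 gave the geometries and energies.

The forecaster read the drawing and saw that the two sides of C3 differed: N4 carried only a lone pair, while N9 was the bridgehead, with the ring carbon holding H6 pointing back toward the moving bond. In the passage asked for, C8 lay on the N9 side, and the forecaster judged that H8 ran straight into H6, with the wide outer angles of the five-membered ring giving little relief, and took this as the dearer contact. On the other side, the forecaster saw C5 bringing O7 against N4, with the methyl group pointing away from C2, and counted the facing lone pairs as a smaller charge. It allowed some relief from splaying of the angles at C2 and C3 and from a small gain in conjugation between the rings in the flat form, and it set the barrier somewhat under the simple sum. For the start, it reasoned that the ortho methoxy group and H6 forced a strong twist, while conjugation was too weak to hold the rings in one plane, yet they had no need to stand square to each other. The oxazolidinone and fluoroaryl groups, it decided, lay too far off to play any role.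

Here is what the calculation found. At the saddle point C5 faces N4 and C8 faces N9. At the transition state the twist about C2-C3 comes to 2°; it is about 55° before the turn and about 60° after the turn. On the twist at the start the forecaster said 56°, which is about 1° too wide. At the transition state the torsion C5-C2-C3-N9 comes to -179°. Before the turn C2-C3 is 1.47 Å, at the transition state 1.48 Å, after the turn 1.47 Å. The angle C8-C2-C3 is 119° before the turn, 122° at the saddle and 120° after the turn. Where C5 passes N4, the nearest approach is O7···N4 at 2.61 Å. At the saddle point, where C8 meets N9, H8···H6 is down to 1.69 Å. Numbers mean gas-phase electronic energy, counted from the starting minimum. The turn then takes a climb of 7.8 kcal/mol to the saddle point. The barrier belongs to one starting conformer. For the barrier the forecast came to 9.0 kcal/mol, 1.2 kcal/mol too high. The potential aims to copy ωB97M-V with def2-TZVPD. End minus start is 0.7 kcal/mol, too little to call one the lower. The passage with C5 facing N9 was not computed.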